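Two bonds have to be made and one broken in `CO[C:5]#[CH:8].C1CC1O[BH:2]OC1CC1>>CO[C:5](=[CH2:8])[B:2](OC1CC1)OC1CC1`: C5-B2 and C8-H2 form, and B2-H2 breaks. As drawn, from left to right, this step is a hydroboration of an alkyne by a free monomeric borane, boron and hydrogen adding to one side over four centres. The alkyne is `[CH:8]#[C:5]OC`, a terminal alkyne whose two carbons differ. C5 carries a methoxy group through its oxygen, and C8 carries one hydrogen. The borane is `[BH:2](OC1CC1)OC1CC1`, in which B2 has three neighbours: H2 and two oxygen atoms, each oxygen bound to a cyclopropyl ring of three carbons. The new carbon-boron bond lands on the alkyne carbon that bears the methoxy group, and the hydrogen taken from boron lands on the terminal carbon. The product is `[CH2:8]=[C:5](OC)[B:2](OC1CC1)OC1CC1`, an alkene in which C5-C8, a triple bond in the alkyne, is a double bond. C5 now bears both the methoxy oxygen and B2, and C8 is a methylene end with the former H2 and its original hydrogen. Counted from the separated molecules: electronic energies, gas phase, geometries from B3LYP-D3(BJ)/def2-SVP throughout. Between B3LYP-D3(BJ)/def2-SVP and ωB97M-V/def2-TZVP this step's barrier moves by +3.2 kcal/mol: from 26.7 kcal/mol to 29.9 kcal/mol. Of its class 67 steps are computed alike: for them that move has a median of +1.5 kcal/mol, and eight of ten lie between +1.0 kcal/mol and +2.9 kcal/mol: this step lies over the upper end of that span. With the median of the class added, the barrier at B3LYP-D3(BJ)/def2-SVP met the one at ωB97M-V/def2-TZVP within 1.4 kcal/mol in eight of ten or more of the counted steps; the same sum and allowance serve for a next step computed alike. Taken as it is, this step's barrier at B3LYP-D3(BJ)/def2-SVP misses the one at ωB97M-V/def2-TZVP by 3.2 kcal/mol; the sum with the median, 28.2 kcal/mol, is 1.7 kcal/mol off, outside the allowance. This step is not among the 67 steps counted.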